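Bonds to settle in `[c:4]1c(/C=C2\SC(N(C2=O)[C@H](c2ccccc2F)C(=O)C2CC2)=O)c(cc(OC)c1OC[CH:7]=[CH2:1])Br>>c1ccc(F)c(c1)[C@H](C(=O)C1CC1)N1C(=O)S/C(C1=O)=C\c1c(cc(OC)c2OC[C@@H:7]([CH2:1])[c:4]21)Br`: C7-C4 forms, and C1-C7 becomes a single bond. As drawn, nothing breaks. In kind, the step is a five-membered ring closure by an aryl radical on an allyl group.

Notes on the neighbours. C4 is the aromatic carbon with the open valence. On one side it has the ring carbon carrying the allyl ether oxygen, on the other the ring carbon carrying the exocyclic alkene that leads to the ring of sulfur and nitrogen. The ether oxygen reaches C7 through one methylene group. C7 is the inner alkene carbon and C1 the terminal one, so bonding at C7 leaves C1 outside the new ring, as a methylene end with the unpaired electron. The bromine and the methoxy group sit on aromatic carbons one atom further from C4. The cyclopropyl ketone and the fluorophenyl group belong to the side chain on nitrogen.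

Open questions: how far apart are C7 and C4 in the transition structure, and how much has C1-C7 stretched there?

In the reactant the alkene has C1-C7 of length 1.32 Å in the path's first minimum. The saddle point shows C7-C4 at 2.32 Å at the saddle point, alongside C1-C7 measuring 1.35 Å in the transition state. The product has C7-C4 measuring 1.53 Å at the product end, with a C1-C7 distance of 1.49 Å at the product end.

Now the energy: how high is the climb, and where does the step finish?

Energies and geometries were taken from OrbMol v2 (a neural network potential). For the numbers here, numbers mean gas-phase electronic energy, measured from the minimum at the start of the path. The climb comes out as a barrier of 6.2 kcal/mol. The step as a whole carries a -29.3 kcal/mol reaction energy, between the two end minima. The path started from a single starting conformer. The potential imitates ωB97M-V in def2-TZVPD.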